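`c1ccc([N+:6](=[CH2:7])[O-:9])cc1.O=C1OC[CH:1]=[CH:4]1>>O=C1OC[C@@H:1]2[CH2:7][N:6](c3ccccc3)[O:9][C@H:4]12`

`C1CC1[N+:6](=[CH2:7])[O-:9].O=C1OC[CH:1]=[CH:4]1>>O=C1OC[C@H:1]2[CH2:7][N:6](C3CC3)[O:9][C@@H:4]12`

One class holds both reactions shown: taken from left to right as drawn, either one is a 1,3-dipolar cycloaddition of a nitrone to an alkene.

Same alkene partner in both: the phenyl member and the cyclopropyl member each start from a five-membered lactone ring with its double bond between C1 and C4. C4 is bonded to the carbonyl carbon, C1 to the ring's methylene carbon. Both also bring a nitrone unit: C7 is a methylene end double-bonded to N6, N6 has the formal plus charge, and O9 is single-bonded to N6 and has the formal minus charge. Each left-hand side is two separate molecules.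

Each right-hand side is one molecule. The lactone ring shares the C1-C4 edge with a new five-membered ring made of C1, C7, N6, O9 and C4, and N6 and O9 have no formal charge. New on the right: C7-C1 forms, and O9-C4 forms. Gone from the right are the two double bonds: C7-N6 drops to a single bond, and C1-C4 drops to a single bond.

The changed group: in the phenyl member a phenyl ring stands on N6, and in the cyclopropyl member a cyclopropyl ring stands there, each attached through one ring carbon. On the left, the group is directly on N6, an atom whose bond to C7 changes, and next to C7 and O9, the atoms that take up the new bonds. On the right, it is on N6 as a member of the new ring, with C1 and C4 each two bonds from N6.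

Right-hand side less left-hand side, taken between the separate, relaxed molecules of the two sides: that is either member's reaction energy; lower means further towards the negative; at 1.0 kcal/mol or less apart, two reaction energies are too close to call; reactants and products keep the structures optimised at B3LYP-D3(BJ)/def2-SVP, at whichever level their energy is computed; only the level changes; the reaction energies stay electronic and in the gas phase.

The reaction energies at B3LYP-D3(BJ)/def2-SVP are -31.8 kcal/mol (the phenyl member) and -26.2 kcal/mol (the cyclopropyl member); the two differ by 5.6 kcal/mol, with the phenyl member the lower.

Taken at B3LYP-D3(BJ)/def2-TZVP, the reaction energy is -23.5 kcal/mol in the phenyl member's case and -19.8 kcal/mol in the cyclopropyl member's; the two differ by 3.7 kcal/mol, with the phenyl member the lower.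

Run the cyclopropyl member's reaction forwards and the phenyl member's backwards, on paper: the energy of that exchange is the cyclopropyl member's reaction energy less the phenyl member's.

On going from B3LYP-D3(BJ)/def2-SVP to B3LYP-D3(BJ)/def2-TZVP the reaction energy of the phenyl member shifts by +8.3 kcal/mol, the one of the cyclopropyl member by +6.4 kcal/mol; that takes the difference from +5.6 kcal/mol to +3.7 kcal/mol: a change of 1.9 kcal/mol.

For this class the count runs over 542 pairs, which draw on 654 reactions: one reaction energy shifts by 7.4 kcal/mol and a pair's difference by 0.6 kcal/mol (median sizes); in eight pairs out of ten the difference changes by 1.2 kcal/mol at most; for the 389 pairs that can be ranked at B3LYP-D3(BJ)/def2-SVP, the ranking at B3LYP-D3(BJ)/def2-TZVP is the same in 358, reversed in none and too close to call in 31; this pair was itself counted for the class.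

Given a further pair from this class, take the difference at B3LYP-D3(BJ)/def2-TZVP to be its value at B3LYP-D3(BJ)/def2-SVP: within 1.2 kcal/mol of that value eight times out of ten; the ranking is kept in 358 of 389 ranked pairs; for a single reaction energy the median shift is 7.4 kcal/mol: at least twice a difference's 0.6 kcal/mol; the counts compare one setting with the other and give no verdict on either level.

The rule, applied to this pair, misses by 1.9 kcal/mol, outside the 1.2 kcal/mol allowed; at B3LYP-D3(BJ)/def2-SVP as at B3LYP-D3(BJ)/def2-TZVP, the lower reaction energy belongs to the phenyl member.

How often such an estimate holds was counted on some computed cases of the class; for further cases it may hold less often.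

With the geometries unchanged, a better level, ωB97M-V/def2-TZVP, gives reaction energies of -33.6 kcal/mol for the phenyl member and -30.3 kcal/mol for the cyclopropyl member.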